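Let us put the step on the board and start with the bonds: `C/[CH:9]=[CH:1]/[CH:8]=[CH2:6].C[C:3](C)=[CH:5]C(=O)C(F)(F)F>>C[C@@H:9]1[CH:1]=[CH:8][CH2:6][C@H:5](C(=O)C(F)(F)F)[C:3]1(C)C`. Two bonds form, C6-C5 and C9-C3. In the same step, C5-C3 drops to a single bond, C1-C9 drops to a single bond and C6-C8 drops to a single bond, while C8-C1 rises to a double bond. As drawn, from left to right, this step is a Diels-Alder reaction.

Now we read the groups off the drawing. C9 carries a methyl group, C3 carries two methyl groups and C5 carries the trifluoroacetyl group, while C6 is a methylene end. Going round the product, C9, C1, C8, C6, C5 and C3 make a ring of six carbons. The saddle point between these structures is endo, with the trifluoroacetyl carbonyl group s-cis to the reacting C5-C3 double bond, and its reacting atoms form a ring of six atoms.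

How high is that saddle point? And since one saddle point can be quoted as several numbers, which numbers does this one carry? We need a convention on the board: the level is ωB97M-V/def2-TZVP//B3LYP-D3(BJ)/def2-SVP in the gas phase, the energies are given in electronic energy and a barrier is counted from the separated molecules, unless something else is named. The calculation gives our saddle point a barrier that comes to 21.8 kcal/mol in electronic energy above the separated molecules at ωB97M-V/def2-TZVP//B3LYP-D3(BJ)/def2-SVP in the gas phase.

Now we keep the structures exactly as they are and ask what other methods say of them. On the geometries optimised at B3LYP-D3(BJ)/def2-SVP, the saddle point's and those of the minima on both sides, the barrier in electronic energy above the separated molecules in the gas phase comes to 15.1 kcal/mol at B3LYP-D3(BJ)/def2-SVP, 14.9 kcal/mol at B3LYP-D3(BJ)/6-31G(d), 18.4 kcal/mol at M06-2X/6-311+G(d,p), 13.7 kcal/mol at PBE0-D3(BJ)/def2-SVP and 21.8 kcal/mol at ωB97M-V/def2-TZVP.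

Each of these values can be set beside the one from the method that made the geometries. Let us take them as pairs. With B3LYP-D3(BJ)/def2-SVP as the reference, B3LYP-D3(BJ)/6-31G(d)//B3LYP-D3(BJ)/def2-SVP moves the barrier, counted from the separated molecules, by no more than 0.2 kcal/mol, in electronic energy in the gas phase: the two values count as about the same. For the next pair, with B3LYP-D3(BJ)/def2-SVP as the reference, M06-2X/6-311+G(d,p)//B3LYP-D3(BJ)/def2-SVP gives a barrier, counted from the separated molecules, that is 3.3 kcal/mol higher, in electronic energy in the gas phase. In the third pair, with B3LYP-D3(BJ)/def2-SVP as the reference, PBE0-D3(BJ)/def2-SVP//B3LYP-D3(BJ)/def2-SVP gives a barrier, counted from the separated molecules, that is 1.4 kcal/mol lower, in electronic energy in the gas phase.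

One question remains on the barrier: what happens once a continuum surrounds the molecules? We begin with one solvent and two models of it. Going from the gas phase to a conductor-like polarizable continuum model of acetonitrile at B3LYP-D3(BJ)/def2-SVP, in electronic energy, moves the barrier, counted from the separated molecules, by 0.1 kcal/mol: the two values count as about the same. Then, going from the gas phase to the SMD (solvation model based on density) continuum model of acetonitrile at B3LYP-D3(BJ)/def2-SVP, in electronic energy, moves the barrier, counted from the separated molecules, by 0.7 kcal/mol: the two values count as about the same. We turn to the second solvent, again with two models. Here, going from the gas phase to a conductor-like polarizable continuum model of toluene at B3LYP-D3(BJ)/def2-SVP, in electronic energy, moves the barrier, counted from the separated molecules, by 0.1 kcal/mol: the two values count as about the same. Then, going from the gas phase to the SMD (solvation model based on density) continuum model of toluene at B3LYP-D3(BJ)/def2-SVP, in electronic energy, raises the barrier, counted from the separated molecules, by 1.3 kcal/mol.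

And where does the step lead? The path shows a reaction energy that comes to -27.0 kcal/mol in electronic energy between the minima at the two ends of the path at B3LYP-D3(BJ)/def2-SVP in the gas phase. The step has a reaction energy that comes to -32.6 kcal/mol in electronic energy between the minima at the two ends of the path at ωB97M-V/def2-TZVP//B3LYP-D3(BJ)/def2-SVP in the gas phase.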